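In `O=[C:1]1[CH2:6]/[C:3](=C/c2ccncc2)[O:5]1>>O=[C:1]=[O:5].C(c1ccncc1)=[C:3]=[CH2:6]`, the bonds that have to be broken are C6-C1 and O5-C3. As drawn, from left to right, this step is a loss of carbon dioxide from a 4-alkylidene beta-lactone to an allene. The reactant `O=[C:1]1[CH2:6]/[C:3](=C/c2ccncc2)[O:5]1` is a lactone built on a four-membered ring. Its ring runs from the carbonyl carbon C1 to the methylene carbon C6, on to C3, and through the ring oxygen O5 back to C1. Outside the ring, C1 carries the unlabelled carbonyl oxygen, and C3 carries a double bond to a methine carbon. That methine carbon bears a pyridine ring, attached through the ring carbon opposite the nitrogen. The product side holds two separate molecules. The first, `O=[C:1]=[O:5]`, is carbon dioxide, in which C1 stands between O5 and the oxygen it carried as a carbonyl carbon. The second, `[CH2:6]=[C:3]=Cc1ccncc1`, is an allene, in which C3 stands between the methylene end C6 and the methine carbon with its pyridine ring. The new bonding on the product side lies between atoms already joined in the reactant. C1-O5 rises to a double bond. C6-C3 rises to a double bond. The comparison is of electronic energies in the gas phase; the geometries come from B3LYP-D3(BJ)/def2-SVP and stay the same at both levels; each reaction energy is taken between the separate, relaxed molecules of the two sides. From B3LYP/def2-SVP to B3LYP-D3(BJ)/def2-SVP this step's reaction energy goes from -1.8 kcal/mol to 1.2 kcal/mol; that is a shift of +3.0 kcal/mol; the two levels give the reaction energy opposite signs. In this class, with 60 steps counted, the shift has a median of +3.3 kcal/mol, eight of ten from +2.9 kcal/mol to +4.5 kcal/mol; this step is among those counted and lies inside that span. Given a further step of the class, add 3.3 kcal/mol to its reaction energy at B3LYP/def2-SVP to estimate the one at B3LYP-D3(BJ)/def2-SVP, give or take 1.2 kcal/mol (how far that span reaches from its median); that margin is on the change of level alone. This step by the rule: -1.8 kcal/mol plus 3.3 kcal/mol comes to 1.5 kcal/mol; the value computed at B3LYP-D3(BJ)/def2-SVP is 1.2 kcal/mol, a gap of 0.3 kcal/mol, inside the margin.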